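In the reaction `C[C:2]1=[C:1](c2ccc(F)cc2)[CH2:7][N:9]=[N:5][CH2:4]1>>C[C:2]([C:1](c1ccc(F)cc1)=[CH2:7])=[CH2:4].[N:9]#[N:5]`, a methyl group sits on C2 and a para-fluorophenyl group on C1, and these two carbons are the ends of the one carbon-carbon double bond of the ring. The reactant's ring has six members, four carbons and two nitrogens. Next to C1 stands the methylene carbon C7, and next to C2 the methylene carbon C4. C7 and C4 each carry two hydrogens and no other substituent, and each is bonded to one nitrogen of the ring: C7 to N9, C4 to N5. N5 and N9 are joined by a double bond and carry no substituent. Read across the nitrogen-nitrogen bond, the two halves of the ring are built alike and differ in the groups on C1 and C2 alone.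

On the product side stand two molecules, the diene `[CH2:4]=[C:2](C)[C:1](=[CH2:7])c1ccc(F)cc1` and dinitrogen, `[N:9]#[N:5]`. The ring has opened and has lost both of its nitrogens as one molecule. Two bonds break, C7-N9 and C4-N5. The remaining changes are changes of bond order: N5-N9 rises to a triple bond, C7-C1 rises to a double bond, C2-C4 rises to a double bond, and C1-C2 drops to a single bond. The methyl group on C2 and the aryl group on C1 stay in place, now on the two inner carbons of the diene, and C7 and C4 are its terminal methylene carbons. The chain C7, C1, C2, C4 is intact on both sides of the arrow, so no carbon-carbon bond is lost. What the two drawings leave open is the height of the barrier at this one saddle point.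

Each number in a solvent rests on single points at the gas-phase geometries, in electronic energy at B3LYP-D3(BJ)/def2-SVP, and is set against the gas phase; the barrier is counted from the minimum at the reactant end of the path; up to 0.5 kcal/mol counts as about the same. For the loss of dinitrogen from this ring, the calculation gives a barrier of 11.8 kcal/mol in the gas phase. In the conductor-like model acetonitrile raises the barrier by 2.2 kcal/mol and toluene raises it by 1.2 kcal/mol. In SMD acetonitrile raises the barrier by 3.1 kcal/mol and toluene raises it by 1.8 kcal/mol. The two continuum models part most for acetonitrile: SMD gives a barrier 0.9 kcal/mol higher than the conductor-like model. Charges are IAO charges. The labelled atoms are, as drawn, the ring carbons C1, C2, C4 and C7 and the ring nitrogens N5 and N9; at them C7-N9 and C4-N5 break, C7-C1 rises to a double bond, C2-C4 rises to a double bond, N5-N9 rises to a triple bond and C1-C2 drops to a single bond. The labelled atoms bear about as much charge, whatever its sign, at the transition state as at the reactant end of the path. Take 100 steps computed alike whose labelled atoms bear about as much charge, signs aside, at the transition state: acetonitrile in the conductor-like model lowers the barrier in 51 of them, leaves it about the same in 33 and raises it in 16; this step is among the 16 with the higher barrier; in SMD acetonitrile raises this step's barrier.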